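`CCC[C:5](COC)=[O+:2][BH3-:7]`

Let us start with what sits around the reacting atoms. C5 carries a propyl chain and a methoxymethyl group, and it is double-bonded to O2, which bears a formal positive charge. O2 is joined to B7, which bears a formal negative charge and three hydrogens, H7 among them. Here is the whole step on the board: `CCC[C:5](COC)=[O+:2][BH3-:7]>>CCC[C@H:5](COC)[O:2][BH2:7]`.

The step drawn here, read from left to right, is a hydride shift from boron to carbon in the Lewis adduct of a borane and a carbonyl compound.

Reading the two sides, we see that H7-C5 forms and B7-H7 breaks. C5-O2 drops to a single bond. On the right, C5 holds four different groups, and the formal charges on O2 and B7 are gone.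

The saddle point and the minima on both sides are optimised at B3LYP-D3(BJ)/def2-SVP, and each other level is a single point on those geometries. So we have two questions for the board. How high is the saddle point on the way from the left side to the right? And how far does that number differ from level to level?

For the board, what follows is electronic energy at B3LYP-D3(BJ)/def2-SVP in the gas phase wherever nothing else is named, with each barrier counted from the reactant at its lowest located minimum. The calculation finds a barrier of 17.3 kcal/mol in electronic energy above the reactant at its lowest located minimum at B3LYP-D3(BJ)/def2-SVP in the gas phase for the transfer of H7. Beside it we write a barrier of 16.0 kcal/mol in electronic energy above the reactant at its lowest located minimum at B3LYP-D3(BJ)/def2-TZVP//B3LYP-D3(BJ)/def2-SVP in the gas phase. The next entry in our column is a barrier of 14.8 kcal/mol in electronic energy above the reactant at its lowest located minimum at ωB97X-D/6-311+G(d,p)//B3LYP-D3(BJ)/def2-SVP in the gas phase.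

Now let us look at the two ends of the path. How does the right side stand against the left? The step comes out with a -31.8 kcal/mol reaction energy in electronic energy between the separate, relaxed molecules of the two sides at B3LYP-D3(BJ)/def2-SVP in the gas phase. Next to that entry we place a -31.4 kcal/mol reaction energy in electronic energy between the separate, relaxed molecules of the two sides at B3LYP-D3(BJ)/def2-TZVP//B3LYP-D3(BJ)/def2-SVP in the gas phase. The row closes with a -33.0 kcal/mol reaction energy in electronic energy between the separate, relaxed molecules of the two sides at ωB97X-D/6-311+G(d,p)//B3LYP-D3(BJ)/def2-SVP in the gas phase.

Back to the barrier, then, with each single-point level set against the level of the geometries, in the same order as before.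

Set against B3LYP-D3(BJ)/def2-SVP, B3LYP-D3(BJ)/def2-TZVP//B3LYP-D3(BJ)/def2-SVP lowers the barrier, counted from the reactant at its lowest located minimum, by 1.3 kcal/mol, both in electronic energy in the gas phase.

Set against B3LYP-D3(BJ)/def2-SVP, ωB97X-D/6-311+G(d,p)//B3LYP-D3(BJ)/def2-SVP lowers the barrier, counted from the reactant at its lowest located minimum, by 2.5 kcal/mol, both in electronic energy in the gas phase.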